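`[H]/N=[CH:8]/[CH:3](C)[CH:7](O)[OH:1]`

The bond C8-O1 forms, while C3-C8 breaks and C7-O1 breaks. These three changes turn `[H]/N=[CH:8]/[CH:3](C)[CH:7](O)[OH:1]` into the two fragments `C/[CH:3]=[CH:7]/O` and `[H]/N=[CH:8]/[OH:1]`. In the reactant C3 carries a methyl group, the imine carbon C8 and the carbon C7, and C7 holds two hydroxyl groups, one of them O1. The hydroxyl group on O1 passes from C7 to C8, and C7-C3 rises to a double bond.

What shape does the saddle point take? The atoms that react are C8, C3, C7 and O1, and at the transition state they form a ring of four atoms. The saddle point and the minima on both sides of it were optimised at B3LYP-D3(BJ)/def2-SVP in the gas phase; the other levels are single points on those structures.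

How is an energy to be read in what comes next? The convention is this: unless something else is named, an energy here is an electronic energy at B3LYP-D3(BJ)/def2-SVP in the gas phase, and a barrier is counted from the minimum at the reactant end of the path.

What does the dispersion term do to the height of this saddle point? The comparison with and without the term is direct: at B3LYP-D3(BJ)/def2-SVP, in electronic energy, the D3(BJ) dispersion term moves the barrier, counted from the minimum at the reactant end of the path, by 0.4 kcal/mol, which counts as about the same.

What happens to the barrier on going to the other functional with the other basis set? For this saddle point, going from B3LYP-D3(BJ)/def2-SVP to ωB97M-V/def2-TZVP//B3LYP-D3(BJ)/def2-SVP, in electronic energy in the gas phase, raises the barrier, counted from the minimum at the reactant end of the path, by 2.6 kcal/mol.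

How high, then, is the barrier itself at each of the three levels? In the calculation, keeping the structures of the saddle point and of the minima on both sides as B3LYP-D3(BJ)/def2-SVP gave them, the barrier in electronic energy above the minimum at the reactant end of the path in the gas phase is 74.2 kcal/mol at B3LYP-D3(BJ)/def2-SVP, 73.8 kcal/mol at B3LYP/def2-SVP and 76.8 kcal/mol at ωB97M-V/def2-TZVP.

Where do the two fragments lie relative to the reactant? At the level of the geometry, the step has a reaction energy of 15.3 kcal/mol in electronic energy between the minima at the two ends of the path at B3LYP-D3(BJ)/def2-SVP in the gas phase. With the dispersion term left out, the computed value is a reaction energy of 13.3 kcal/mol in electronic energy between the minima at the two ends of the path at B3LYP/def2-SVP//B3LYP-D3(BJ)/def2-SVP in the gas phase. The third level yields a reaction energy of 16.3 kcal/mol in electronic energy between the minima at the two ends of the path at ωB97M-V/def2-TZVP//B3LYP-D3(BJ)/def2-SVP in the gas phase.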